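Question: in the step `C/[N+:8]([CH2-:6])=[CH:5]/C#N.C[CH:2]=[CH2:1]>>C[N:8]1[CH2:6][C@@H:2](C)[CH2:1][C@@H:5]1C#N`, which bonds are new on the product side, which are gone, and what separates the two sides in energy?

The step drawn here, read from left to right, is a 1,3-dipolar cycloaddition of an azomethine ylide to an alkene.

In the ylide `[CH2-:6]/[N+:8](C)=[CH:5]\C#N`, a cyano group sits on C5 and a methyl group on N8, while C6 is a methylene end. N8 carries a formal positive charge and C6 a formal negative one, and C5 is the carbon of the ylide's carbon-nitrogen double bond. In the alkene `[CH2:1]=[CH:2]C`, a methyl group sits on C2, and C1 is the unsubstituted end of the double bond. The product `C[C@H:2]1[CH2:1][C@H:5](C#N)[N:8](C)[CH2:6]1` is a single molecule with a five-membered ring containing N8, and it bears no formal charges. Two bonds form: C5-C1 joins the cyano-bearing carbon to the alkene's methylene end, and C6-C2 joins the ylide's methylene end to the methyl-bearing carbon. C1-C2 drops to a single bond, and the ylide's carbon-nitrogen double bond becomes a single bond as well. C2 and C5 are stereocentres in the product, each drawn with a defined configuration.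

Throughout this class two molecules become one; a reaction energy here is the product side's energy less the reactant side's, taken between the separate, relaxed molecules of the two sides; geometries, harmonic frequencies and energies are all computed at B3LYP-D3(BJ)/def2-SVP in the gas phase; free energies are for ideal gases at 298.15 K, each species at 1 atm. In electronic energy the reaction energy is -56.6 kcal/mol, in free energy -38.0 kcal/mol: this step's correction comes to +18.6 kcal/mol. By itself the entropy term is +14.7 kcal/mol: of two molecules' translation and rotation only one molecule's is left in the product; the remaining +3.9 kcal/mol of the correction comes from zero-point energy and thermal enthalpy. For the 22,021 computed steps of whatever class in which two molecules become one, the largest with 28 non-hydrogen atoms, the corrections have their median at +18.1 kcal/mol; +16.1 kcal/mol to +19.7 kcal/mol holds four in five; so a step of no known class is estimated by its electronic reaction energy plus 18.1 kcal/mol, with 2.0 kcal/mol as the margin. That margin comes from the classes counted, most of them cycloadditions, and does not hold for every class: many steps that join two molecules add only about 15 kcal/mol. Narrowed to this class (449 counted steps) the median correction is +18.7 kcal/mol and four in five fall between +17.6 kcal/mol and +19.7 kcal/mol; this step's own correction lies inside that range. For a further step of the class: add 18.7 kcal/mol to its electronic reaction energy to obtain the one in free energy; margin 1.1 kcal/mol, as far as that range reaches from the median; the two margins come from how far the corrections scatter; the error of the level itself is in neither. On this step, by the count of molecules alone, -56.6 kcal/mol plus 18.1 kcal/mol gives -38.5 kcal/mol, 0.5 kcal/mol from the computed -38.0 kcal/mol: inside the count's margin of 2.0 kcal/mol. With the class known, -56.6 kcal/mol plus 18.7 kcal/mol comes to -37.9 kcal/mol, which leaves 0.1 kcal/mol to the computed -38.0 kcal/mol, inside the class's margin of 1.1 kcal/mol; here the class's rule comes nearer.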